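`COC(=O)C[C:4](=[O:6])[Si:9](C)(C)C`

A trimethylsilyl group and a carbonyl oxygen sit on one carbon, C4, and the methylene next to C4 leads on to a methyl ester: that is the left side of `COC(=O)C[C:4](=[O:6])[Si:9](C)(C)C>>COC(=O)C[C:4][O:6][Si:9](C)(C)C`.

The step drawn here, read from left to right, is a 1,2-shift of silicon from carbon to oxygen in an acylsilane.

What is each molecule? On the left stands `COC(=O)C[C:4](=[O:6])[Si:9](C)(C)C`, one neutral molecule in which Si9 is bonded to the carbonyl carbon C4, and O6 is bonded to C4 alone. On the right stands `COC(=O)C[C]O[Si](C)(C)C`, again one neutral molecule and an isomer of the first, with its atoms joined in another order.

Which bonds are new, and which are gone? Si9-O6 is the new bond on the right. Si9-C4 is lost. C4-O6, double on the left, drops to a single bond on the right, where O6 has two neighbours, C4 and Si9.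

What does this leave at C4? On the left, C4 has three neighbours and four bonds when the double bond is counted twice. On the right, it has two neighbours, the methylene carbon and O6, each joined by a single bond. It carries no hydrogen, and the drawing gives it no formal charge. A neutral carbon with only these two bonds is a carbene centre, and the product is a carbene with a silyl ether oxygen on it.

The class is one in which one molecule becomes another; both reaction energies are taken between the reactant and the product, each at its lowest located minimum, the reactant side's energy being taken off the product side's; the geometries, the harmonic frequencies and the energies all come from one level, B3LYP-D3(BJ)/def2-SVP in the gas phase; 298.15 K, every species an ideal gas at 1 atm. The electronic reaction energy of this step, 31.2 kcal/mol, becomes 29.4 kcal/mol in free energy: the correction amounts to -1.8 kcal/mol. By itself the entropy term is -0.9 kcal/mol: no molecule is gained or lost, so little free motion is traded for vibration or back; zero-point energy and thermal enthalpy make up the other -0.9 kcal/mol of the correction. Leaving the class aside and counting all 14,077 computed steps in which one molecule becomes another, none larger than 26 non-hydrogen atoms, the corrections have their median at 0.0 kcal/mol; -1.7 kcal/mol to +2.8 kcal/mol holds four in five; so a step of no known class is estimated by its electronic reaction energy unchanged, with 2.8 kcal/mol as the margin. The 105 steps counted for this class have their median correction at -0.8 kcal/mol, and four in five of the corrections lie between -1.5 kcal/mol and -0.1 kcal/mol; the step told here stands under that range. Knowing the class sharpens the estimate: take 0.8 kcal/mol off the electronic reaction energy of a further step to reach the one in free energy, margin 0.7 kcal/mol (how far that range reaches from its median); such a margin covers the correction alone and says nothing of how accurate either reaction energy is. This step by the coarser rule: 31.2 kcal/mol unchanged, against 29.4 kcal/mol from the calculation, a gap of 1.8 kcal/mol, inside that rule's margin of 2.8 kcal/mol. With the class's median instead, 31.2 kcal/mol less 0.8 kcal/mol makes 30.4 kcal/mol, 1.0 kcal/mol away from the computed 29.4 kcal/mol, outside the class's margin of 0.7 kcal/mol; on this step the class's rule is the closer of the two. With the geometries unchanged, a better level, ωB97M-V/def2-TZVP, gives this step an electronic reaction energy of +24.0 kcal/mol.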